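`C[C@H:9]1[CH:7]=[C:1](C(=O)C(F)(F)F)[CH2:2][S:8]1(=O)=O>>C/[CH:9]=[CH:7]/[C:1](C(=O)C(F)(F)F)=[CH2:2].O=[S:8]=O`

`CC(=O)OC[C:1]1=[CH:7][C@H:9](C)[S:8](=O)(=O)[CH2:2]1>>CC(=O)OC[C:1](/[CH:7]=[CH:9]/C)=[CH2:2].O=[S:8]=O`

The pair shown is made of two reactions of a single class: from left to right as drawn, a cheletropic loss of sulfur dioxide from a 3-sulfolene to a diene each time.

Both left-hand sides are built on one five-membered ring of C1, C2, S8, C9 and C7, in which S8 carries two oxygen atoms, C9 carries a methyl group, and C1 and C7 are joined by a double bond. In the trifluoroacetyl member and the acetoxymethyl member alike, the right-hand side holds two separate molecules: an open-chain diene with the carbon sequence C2, C1, C7, C9, and sulfur dioxide, which contains S8. The bonds C9-S8 and C2-S8 break. C9-C7 rises to a double bond, C1-C2 rises to a double bond, and C7-C1 drops to a single bond. The one group that is changed is attached to C1, an atom whose bonds change and the neighbour of C2. In the trifluoroacetyl member, C1 bears a carbonyl carbon that carries a trifluoromethyl group; in the acetoxymethyl member, C1 bears a methylene carbon that carries the oxygen of an acetate. On the right-hand side the group stands on the same atom, now an inner diene carbon between C2 and C7.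

The four reaction energies are electronic energies, computed for the gas phase; one definition serves both members: right-hand side less left-hand side, taken between the separate, relaxed molecules of the two sides; a difference of 1.0 kcal/mol or less is too close to call; above that, the lower reaction energy is the more negative or less positive one; the four numbers rest on the structures optimised at B3LYP-D3(BJ)/def2-SVP. For the reaction energy at M06-2X/def2-TZVP the calculation returns 17.9 kcal/mol for the trifluoroacetyl member and 16.9 kcal/mol for the acetoxymethyl member, 1.0 kcal/mol from each other: no lower member is named. At ωB97M-V/def2-TZVP the reaction energy of the trifluoroacetyl member is 18.8 kcal/mol and that of the acetoxymethyl member 17.7 kcal/mol; the two differ by 1.1 kcal/mol, with the acetoxymethyl member the lower. The difference, the acetoxymethyl member's reaction energy less the trifluoroacetyl member's, is what a formal exchange would cost or give: the acetoxymethyl member's reaction forwards together with the trifluoroacetyl member's backwards. On going from M06-2X/def2-TZVP to ωB97M-V/def2-TZVP the reaction energy of the trifluoroacetyl member shifts by +0.9 kcal/mol, the one of the acetoxymethyl member by +0.8 kcal/mol; with its sign, the difference is -1.0 kcal/mol before and -1.1 kcal/mol after the change, 0.1 kcal/mol apart. The count for this class covers 397 pairs built from 293 reactions: one reaction energy shifts by 0.9 kcal/mol and a pair's difference by 0.2 kcal/mol (median sizes); in eight pairs out of ten the difference changes by 0.5 kcal/mol at most; of 300 pairs with a lower member at M06-2X/def2-TZVP, that member is still the lower at ωB97M-V/def2-TZVP in 285, the other one in none, and the call is too close in 15; this pair was itself counted. Looking ahead to the next pair of this class, take the difference as it stands at M06-2X/def2-TZVP and use that value at ωB97M-V/def2-TZVP: eight pairs out of ten stay within 0.5 kcal/mol; the lower member stays the lower in 285 of 300 pairs that can be ranked; single reaction energies are shifted at least twice as much, 0.9 kcal/mol against 0.2 kcal/mol in the median; the counts compare one setting with the other and give no verdict on either level. This pair: a change of 0.1 kcal/mol in the difference, within the 0.5 kcal/mol that covers eight pairs in ten; and a ranking is possible at ωB97M-V/def2-TZVP (the acetoxymethyl member lower) but not at M06-2X/def2-TZVP.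

How often such an estimate holds was counted on some computed cases of the class; for further cases it may hold less often.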